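What can be read off the drawing before any number is asked for? The reactant `C[C:1]1(O)[NH:5][C:8](=O)N[NH:7]1` is a five-membered ring. C1 carries a methyl group and a hydroxyl group and is bonded to two ring nitrogens, N5 and N7. C8 is a carbonyl carbon, bonded to N5 and to an unlabelled ring nitrogen that is itself bonded to N7. The products are `[H]/[N:5]=[C:1](/C)O` and `O=[C:8]1N[NH:7]1`, the second being a three-membered ring that holds C8, N7 and that unlabelled nitrogen. To get there, C1-N7 breaks, N5-C8 breaks, and N7-C8 forms. The bond C1-N5 rises to a double bond. The reacting atoms C1, N5, C8 and N7 make up a ring of four at the transition state.

What would one say about the timing from the drawing alone? The forecaster reasoned that the hydroxyl oxygen and N5 would steady C1 with their lone pairs once N7 departs. It therefore expected C1-N7 to stretch ahead of N5-C8. The forecaster thought that N7 could add to C8 only once it was largely free, and that the carbonyl carbon could accept it only while pushing out N5. From this it expected a single transition state on a path with two recognizable stages. The forecaster judged that the transition state should sit late, since it expected the reorganization at C8 and the closing of the small ring to come after the stretch at C1. The forecaster argued that the saddle point would have to carry both a largely broken bond at C1 and a partly closed small ring, and that the barrier should be very high.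

Two conventions have to be fixed before any of this can be tested. On energies, unless something else is named, an energy here is an electronic energy at B3LYP-D3(BJ)/def2-SVP in the gas phase, and a barrier is counted from the minimum at the reactant end of the path. On the bonds, charges are IAO charges and bond orders are Wiberg bond orders in the IAO basis.

Where do the three bonds stand at the reactant end of the stretch, and what has the energy come to there? In the calculation, 1% into the stretch of the path in which the bonds change, the electronic energy at B3LYP-D3(BJ)/def2-SVP in the gas phase stands at 30.9 kcal/mol above the minimum at the reactant end of the path; N7-C8 is 2.26 Å long (bond order 0.02), N5-C8 is 1.44 Å long (0.98), C1-N7 is 1.51 Å long (0.94).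

The next thing to look at is the region around the top, where the two bonds at C8 can be set beside the distance from C1 to N7. Here 75% into that stretch the energy stands at 83.7 kcal/mol; N7-C8 is 1.62 Å long (bond order 0.68), N5-C8 is 1.66 Å long (0.61), C1-N7 is 2.44 Å long (0.06).

Where on this stretch is the saddle point itself? The computed path says that the transition state lies at 68% of the stretch of the path in which the bonds change. On its position, the blind forecast that the transition state would be late does not hold: judged by how far the bond changes have come, the transition state is central.

Which bond at the saddle point has come how far? For the two breaking bonds, at the transition state, N5-C8 is less advanced than C1-N7. Now the sequence along the whole path. The blind forecast that C1-N7 would change before N5-C8 along the path holds: along the path N5-C8 lags behind C1-N7.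

Does the path divide into parts? The forecast that the path would run in two stages does not hold: along the path the bonds change in one stage.

How high is the top? The path's own level yields a barrier of 85.4 kcal/mol in electronic energy above the minimum at the reactant end of the path at B3LYP-D3(BJ)/def2-SVP in the gas phase. A single-point energy on the same geometries yields a barrier of 86.5 kcal/mol in electronic energy above the minimum at the reactant end of the path at ωB97M-V/def2-TZVP//B3LYP-D3(BJ)/def2-SVP in the gas phase. As to the height, the blind forecast of 58.0 kcal/mol for the barrier in electronic energy above the minimum at the reactant end of the path at B3LYP-D3(BJ)/def2-SVP in the gas phase was 27.4 kcal/mol too low.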